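`O=[CH:1][CH2:4][C:3](=[O:2])[NH2:6]`

The single change between the two structures is the group on N6: a hydrogen in `NC(=O)CC=O`, an amino group in `NNC(=O)CC=O`. Everything else in the skeleton is retained. The labelled reaction of the hydrogen member is `O=[CH:1][CH2:4][C:3](=[O:2])[NH2:6]>>[O:2]=[C:3]=[CH2:4].O=[CH:1][NH2:6]`, and that of the amino member is `N[NH:6][C:3](=[O:2])[CH2:4][CH:1]=O>>[O:2]=[C:3]=[CH2:4].N[NH:6][CH:1]=O`. In both, N6 leaves the amide carbon C3 and is taken up by the aldehyde carbon C1, while C1 is released from the methylene carbon C4. The reacting atoms N6, C1, C4 and C3 close a ring of four atoms at the transition state. The products are the ketene `C=C=O` and a formamide, `NC=O` or `NNC=O`. The varied group thus sits directly on a reacting atom, one that takes part in two of the three bonds drawn as forming or breaking.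

Three questions are open. What does the amino group do to the barrier? How far has each bond at N6 come at the saddle point of each member? Where does the step end in energy?

For the energies, the level is ωB97M-V/def2-TZVP//B3LYP-D3(BJ)/def2-SVP in the gas phase and the energies are given in electronic energy, unless something else is named; a barrier is counted from the minimum at the reactant end of the path. The calculation gives the following effect of the substitution: going from the hydrogen member to the amino member lowers the barrier in electronic energy above the minimum at the reactant end of the path at ωB97M-V/def2-TZVP//B3LYP-D3(BJ)/def2-SVP in the gas phase by 4.3 kcal/mol, from 61.3 kcal/mol to 57.0 kcal/mol.

The transition states are described through bond orders, and by bond order is meant the Wiberg bond order in the IAO basis, at B3LYP-D3(BJ)/def2-SVP. The new bond to N6 is N6-C1, which forms. According to the calculation, the share of its change in bond order that N6-C1 has made at the transition state of the hydrogen member, 53%, and that at the transition state of the amino member, 51%, are about the same. The other bond at the substituted nitrogen is the amide bond C3-N6, which breaks. Here the calculation finds that the share of its change in bond order that C3-N6 has made at the transition state of the hydrogen member, 38%, and the share of its change in bond order that N6-C3 has made at the transition state of the amino member, 38%, are about the same. The remaining bond, C4-C1, breaks and is one atom removed from the varied group. For it, the share of its change in bond order that C4-C1 has made at the transition state of the hydrogen member, 57%, and that at the transition state of the amino member, 56%, are about the same. Within the hydrogen member, C4-C1 and N6-C1 are about equally far along at the transition state of the hydrogen member.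

Next comes the question of how evenly the three bonds change. The calculation shows that the synchronicity at the transition state of the hydrogen member, 0.89, and that at the transition state of the amino member, 0.89, are about the same. On the average advance of the bonds, the mean share of their change in bond order that the three forming and breaking bonds have made at the transition state of the hydrogen member, 50%, and that at the transition state of the amino member, 48%, are about the same. As to position along the path, the transition state is central in both members.

There remains the end of the step, where ketene is set free beside formamide or its amino derivative. By the calculation, the reaction energy in electronic energy between the minima at the two ends of the path at ωB97M-V/def2-TZVP//B3LYP-D3(BJ)/def2-SVP in the gas phase for the amino member, 23.3 kcal/mol, is higher than that for the hydrogen member, 21.7 kcal/mol.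

The barriers at the level of the geometries themselves may be set beside those above. For one structure the calculation gives a 59.9 kcal/mol barrier in electronic energy above the minimum at the reactant end of the path at B3LYP-D3(BJ)/def2-SVP in the gas phase for the hydrogen member. For the other it gives a 55.8 kcal/mol barrier in electronic energy above the minimum at the reactant end of the path at B3LYP-D3(BJ)/def2-SVP in the gas phase for the amino member.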